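`[CH2:8]=[N+:9]=[N-:2].CN(C)C(=O)C[C:1]#[CH:4]>>CN(C)C(=O)C[C:1]1=[CH:4][N:2]=[N:9][CH2:8]1`

`CC[CH:8]=[N+:9]=[N-:2].CN(C)C(=O)C[C:1]#[CH:4]>>CC[C@H:8]1[N:9]=[N:2][CH:4]=[C:1]1CC(=O)N(C)C`

As drawn, from left to right, either reaction is a 1,3-dipolar cycloaddition of a diazo compound to an alkyne.

In the hydrogen member and the ethyl member alike, the alkyne is the same molecule: its terminal carbon C4 carries a hydrogen, and its inner carbon C1 carries a methylene group joined to the carbonyl carbon of a dimethylamide group. Its partner in each case is a diazo compound, a chain of C8, N9 and N2 in which N9 bears the formal positive charge and N2, at the end of the chain, the formal negative charge. The same two new bonds form in both reactions: C8-C1 and N2-C4. As drawn, no bond breaks. C8-N9 drops to a single bond, and the triple bond C1-C4 becomes a double bond. The one group that is changed stands on C8, an atom that receives a new bond: the hydrogen member has a hydrogen there beside the other hydrogen of its methylene end, and the ethyl member has an ethyl group there beside a hydrogen. Each product contains a five-membered ring of C8, N9, N2, C4 and C1, with double bonds between N9 and N2 and between C1 and C4. The dimethylamide side chain stays on C1. In the product of the ethyl member, C8 is drawn as a stereocentre.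

No lower barrier is named where the two lie within 1.0 kcal/mol; every barrier below is an electronic energy in the gas phase; both members' barriers are counted from the separated molecules; both levels use one set of geometries, optimised at B3LYP-D3(BJ)/def2-SVP.

For the hydrogen member the barrier at B3LYP-D3(BJ)/def2-SVP is 11.4 kcal/mol, for the ethyl member it is 9.2 kcal/mol; the ethyl member's is the lower by 2.2 kcal/mol.

The barriers at B3LYP-D3(BJ)/def2-TZVP are 14.1 kcal/mol for the hydrogen member and 12.6 kcal/mol for the ethyl member, a gap of 1.5 kcal/mol with the ethyl member as the lower.

The hydrogen member's barrier moves by +2.7 kcal/mol from B3LYP-D3(BJ)/def2-SVP to B3LYP-D3(BJ)/def2-TZVP, the ethyl member's by +3.4 kcal/mol; the ethyl member's barrier less the hydrogen member's makes a gap of -2.2 kcal/mol before the change and of -1.5 kcal/mol after, a move of 0.7 kcal/mol.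

Among 407 counted pairs that 380 reactions of the class form, a gap moves by 0.4 kcal/mol in the median where a barrier moves by 2.5 kcal/mol (sizes alone), and by 1.0 kcal/mol or less in eight pairs of ten; among the 282 pairs with a called gap at B3LYP-D3(BJ)/def2-SVP the order is the same at B3LYP-D3(BJ)/def2-TZVP for 247, the other way round for 1 and too close to call for 34; this pair is one of those counted.

As for a further pair of this class, the estimate of the gap at B3LYP-D3(BJ)/def2-TZVP is the gap at B3LYP-D3(BJ)/def2-SVP, to within 1.0 kcal/mol in eight cases of ten; the barriers themselves move at least twice as far: 2.5 kcal/mol in the median against 0.4 kcal/mol; what is counted is what the change of level does to a pair's gap, not the error of either level.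

With 0.7 kcal/mol, the move of this pair's gap lies within the allowance of 1.0 kcal/mol; the pair's order holds: the ethyl member has the lower barrier at B3LYP-D3(BJ)/def2-SVP and at B3LYP-D3(BJ)/def2-TZVP.

How often such an estimate holds was counted on some computed cases of the class; for further cases it may hold less often.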